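Notes to self on this one. Reactant end of the path: two molecules, an amino alcohol and an imine. The reaction as drawn is `C[CH:4](O)[CH:5](C)[NH2:8].[H]/[N:2]=[CH:1]/C>>[H]/[N:8]=[CH:5]\C.C[CH:1]([NH2:2])[CH:4](C)O`.

Reading the left side atom by atom. In the amino alcohol, C4 carries the hydroxyl group and a methyl group, C5 carries a methyl group and the amino group, and C4 and C5 are bonded to each other. N8 is the amino nitrogen, and H8 is one of its two hydrogens. In the imine, C1 carries a methyl group and is double-bonded to N2. Those are the atoms to track.

Now across the arrow. C4 ends up on C1, so C4-C5 breaks and C4-C1 forms as a new bond. H8 ends up on N2, so H8-N8 breaks and N2-H8 forms as a new bond. C5-N8 rises to a double bond, and C1-N2 drops to a single bond. The right side again holds an amino alcohol and an imine, with C1 and N2 now in the places that C5 and N8 held, so this is a swap of partners: the hydroxyl-bearing carbon moves from one nitrogen-bearing carbon to the other, and a hydrogen moves the same way, from nitrogen to nitrogen. The reacting atoms form a ring of six atoms at the transition state: C4, C5, N8, H8, N2 and C1, in that order around.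

What I want from the path: where does the transition state lie, how high is it, and do the four bonds that form or break change together or one after the other?

For everything below, energies are given in electronic energy at B3LYP-D3(BJ)/def2-SVP in the gas phase, unless something else is named, and a barrier is counted from the complex of the two partners. Likewise, by bond order is meant the Wiberg bond order in the IAO basis, by charge the IAO charge.

The thing to watch on the way is the four bonds of that ring, each by its length and its bond order. At 25% of the stretch of the path in which the bonds change the electronic energy at B3LYP-D3(BJ)/def2-SVP in the gas phase is 55.5 kcal/mol above the complex of the two partners, with C4-C1 at 2.86 Å (bond order 0.03), N2-H8 at 1.86 Å (0.09), C4-C5 at 2.07 Å (0.73), H8-N8 at 1.02 Å (0.83).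

Next, the top of the climb. Where does it sit? The transition state comes at 60% of the stretch of the path in which the bonds change. Judged by how far the bond changes have come, the transition state is early. The climb to it comes out as a 75.0 kcal/mol barrier in electronic energy above the complex of the two partners at B3LYP-D3(BJ)/def2-SVP in the gas phase. Beside it stands an 84.9 kcal/mol barrier in electronic energy above the complex of the two partners at ωB97M-V/def2-TZVP//B3LYP-D3(BJ)/def2-SVP in the gas phase.

Now the sequence. Which comes first, the break of the carbon-carbon bond or the transfer of the hydrogen? Along the path H8-N8 lags behind C4-C5, and along the path N2-H8 lags behind C4-C5. And the two bonds to H8, how do they relate? Along the path H8-N8 and N2-H8 change together. For the places on the path, C4-C5 is half changed at 48% of the stretch of the path in which the bonds change, while H8-N8 is half changed at 68% of that stretch.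

Past the top there is one more point to read, with the same four bonds of the ring to look at. At 74% of the stretch of the path in which the bonds change the electronic energy at B3LYP-D3(BJ)/def2-SVP in the gas phase is 57.5 kcal/mol above the complex of the two partners, with C4-C1 at 2.19 Å (bond order 0.68), N2-H8 at 1.05 Å (0.73), C4-C5 at 2.64 Å (0.05), H8-N8 at 1.55 Å (0.19). The point at 74% of that stretch is not the path's end: its energy stands 54.0 kcal/mol above the minimum at the product end of the path. The calculation gives a reaction energy of 3.5 kcal/mol in electronic energy between the minima at the two ends of the path at B3LYP-D3(BJ)/def2-SVP in the gas phase.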